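Molecule A, `[cH:1]1cc(c(C)[c:8](C)[c:6]1-[c:5]1[c:3](C)nn2c(N(CC)CC)nc(C)[n:4][c:2]21)OC`, joins a benzene ring at C6 to C5 of a five-membered ring by a single bond. That five-membered ring holds adjacent nitrogens and shares an edge with a six-membered ring containing further nitrogens, and this fused pair carries a diethylamino group and a methyl group on its six-membered side. The benzene ring also bears a methoxy group. Of the four atoms beside the axis of molecule A, C2 belongs to a fused ring, C3 bears a methyl group, C8 bears a methyl group and C1 bears a hydrogen. Both energies and geometries were taken from OrbMol v2, which is a neural network potential.

Molecule B, `O=C(c1[nH:12][c:13]2c(cc[cH:16][c:14]2-[c:11]2[c:9](n(C)n[c:10]2C)[CH3:15])c1CCCOc1cc(c(Cl)c(c1)C)C)O`, is an indole whose benzene portion is joined at C14 to C11 of a five-membered ring with adjacent nitrogens, one of them bearing a methyl group. The indole keeps its hydrogen on nitrogen as H12, holds a carboxylic acid on the neighbouring carbon, and sends a propyl chain from the next carbon through an ether oxygen to a benzene ring with a chlorine flanked by a pair of methyl groups. Next to the axis of molecule B, C13 belongs to a fused ring, C16 bears a hydrogen, C10 bears a methyl group and C9 bears a methyl group.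

Molecule C, `C1(C)(CCC(C)(C)c2[cH:20][c:23]([c:18](cc12)C)-[n:22]1[c:24]2ccc(C(O)=O)cc2n[c:17]1[CH3:21])C`, places a nitrogen on the axis, with N22 of a benzimidazole bonded to C23 of a benzene ring. That benzene ring is fused to a saturated six-membered ring in which a pair of methyl groups sits on each of the carbons attached to the aromatic ring, and the benzimidazole carries a carboxylic acid on its benzene portion. Next to the axis of molecule C, C18 bears a methyl group, C20 bears a hydrogen, C17 bears a methyl group and C24 belongs to a fused ring. Each shows the passage of two joined aromatic rings through a common plane.

How do the barriers rank among these molecules, from lowest to highest? The path to an answer starts at the atoms that pass one another. In the flat form of molecule A C2 lines up with C1, and C3 with C8, and the twist about C5-C6 of molecule A goes from about 60° at the outset to 6° at the top and to about 60° at the finish. At the top, where C2 of molecule A meets C1, N4···H1 is down to 2.00 Å. In the flat form of molecule B C13 lines up with C9, and C16 with C10, and at the outset the twist about C14-C11 of molecule B is about 50°, at the top 3°, at the finish about 50°. At the top, where C13 of molecule B meets C9, H12···H15 is down to 1.79 Å. In the flat form of molecule C C17 lines up with C20, and C24 with C18, and at the outset the angle between the two ring planes of molecule C is about 80°, at the top 8°, at the finish about 80°. Where C17 of molecule C passes C20, H21···H20 closes to 1.88 Å at the top.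

The scale is gas-phase electronic energy, from the starting minimum. The passage costs a barrier of 16.5 kcal/mol for molecule A and a barrier of 9.7 kcal/mol for molecule B. The last pair of rings requires a barrier of 29.6 kcal/mol for molecule C. A single starting conformer stands behind each barrier. End minus start of molecule A comes to 0.0 kcal/mol, and the two count as level. The potential imitates ωB97M-V/def2-TZVPD. The end of molecule B lies 1.8 kcal/mol above the start. One way over the top was computed in each molecule, and others may exist. End minus start of molecule C is 0.0 kcal/mol, too little to call one the lower. The molecules differ in more than the groups next to the axis. The carboxylic acid of molecule B and of molecule C, the ether chain of molecule B, the diethylamino group of molecule A and the saturated ring of molecule C all stand apart from the axis. The barriers rise in the order molecule B, molecule A, molecule C.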